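Can you take me through these two reactions, starting from the structures?

Gladly; let us set them down: `[H]/N=[C:4](\[N:5]=[N:3]\N)[C:10](C)(N)[CH3:13]>>C[C:10](N)=[CH2:13].N=[C:4]=[N:5][NH:3]N` is the first reaction, and `CC(C)C(C)(C)O[C-:6]=[NH2+:9].[CH4:11]>>CC(C)C(C)(C)O[CH:6]([NH2:9])[CH3:11]` is the second reaction.

Read the left side of the first reaction as a chain of atoms. One molecule goes in, and it holds four carbons and five nitrogens. In its middle stands C10, a carbon with four single bonds: to an amino group, to a methyl group, to another methyl group whose carbon is C13, and to C4. C4 carries a double bond to a nitrogen that bears one hydrogen, and a single bond to N5. N5 is joined by a double bond to N3, and N3 carries an amino group at the end of the chain. C13 has three hydrogens, and one of them is named H13.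

Now follow H13. The N3-H13 bond forms and the C13-H13 bond breaks, so the hydrogen passes from carbon to nitrogen. C10-C4 breaks too, and there the molecule comes apart. Three bonds change their order in the same step. C10-C13 rises to a double bond. C4-N5 rises to a double bond. N5-N3 drops to a single bond. At the saddle point the reacting atoms form a ring of six atoms: C13, H13, N3, N5, C4 and C10.

Two molecules come out. One has three carbons and one nitrogen: C10 still bears its methyl and amino groups, and C13 is now a methylene end joined to it by a double bond. The other has one carbon and four nitrogens: C4 stands between two double bonds, one to the nitrogen that bore a hydrogen from the start and one to N5, and N3 now bears the former H13 beside its amino group. New at the end are a carbon-carbon double bond, a carbon with two double bonds to nitrogen, and a hydrogen on N3. The nitrogen-nitrogen double bond of the chain is gone.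

All barriers here stand at ωB97M-V/def2-TZVP on geometries from B3LYP-D3(BJ)/def2-SVP in the gas phase; the first reaction's barriers are counted from the minimum at the reactant end of the path, the second's from the separated molecules. A frequency calculation at B3LYP-D3(BJ)/def2-SVP gives the zero-point and thermal terms; the temperature is 298.15 K. From electronic energy to free energy, the first reaction's barrier in kcal/mol reads 64.2 (electronic energy), 59.9 (zero-point energy added), 59.6 (enthalpy), 60.4 (free energy, harmonic, 1 atm), 60.2 (free energy, low modes after Grimme, 1 M).

Turn now to the second reaction, where two molecules go in. One is methane, a single carbon, C11, with four hydrogens, one of them named H11. The other holds an oxygen joined to two carbons. On one side of the oxygen stands a saturated carbon bearing two methyl groups and an isopropyl group. On the other side stands C6, which has two neighbours, the oxygen and N9. C6 is drawn with a formal negative charge, and a double bond joins it to N9, which bears two hydrogens and a formal positive charge. The molecule as a whole is neutral.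

Now watch C6. The C6-H11 bond forms. The C6-C11 bond forms. The C11-H11 bond breaks, so the hydrogen and the methyl group that made up methane both end on C6. C6-N9 drops to a single bond. At the saddle point C6, C11 and H11 form a ring of three atoms, and C6-N9 lies outside it.

One molecule comes out. C6 now has four neighbours, all by single bonds: the oxygen, the amino group made from N9, the former H11, and the methyl group built on C11. The formal charges are gone. The part of the molecule beyond the oxygen, with its two methyl groups and its isopropyl group, comes through with its bonds as drawn at the start. New at the end are a carbon-carbon bond joining the two partners and a carbon-hydrogen bond on C6, and methane has ceased to exist as a molecule of its own.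

From electronic energy to free energy, the second reaction's barrier in kcal/mol reads 50.3 (electronic energy), 50.0 (zero-point energy added), 49.4 (enthalpy), 58.5 (free energy, harmonic, 1 atm), 57.2 (free energy, low modes after Grimme, 1 M).

Count the species at the start of each drawing: the second reaction begins with methane and its partner, two species, and the first reaction begins with one. From 1 atm to 1 M: the second reaction's free-energy barrier, in which two molecules become one saddle point, falls by 1.9 kcal/mol at 298.15 K (RT ln 24.46); the first reaction's, in which one species goes in, stays as it is. What is left of the last step once the standard state is set aside, -0.2 in the first reaction and +0.6 kcal/mol in the second, is the low modes' treatment after Grimme.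

Now lay the two drawings next to each other. Each gives up a carbon-hydrogen bond, and each moves that hydrogen to a new atom. H13 lands on a nitrogen, N3, within atoms of the molecule it started in. H11 lands on a carbon, C6, in a different molecule from the one it left. The atoms around the moving hydrogen differ too: a ring of six atoms at one saddle point, a ring of three at the other. One reaction cuts a carbon-carbon bond and the other makes one. Formal charges appear in the second reaction's drawing alone, and oxygen stands there alone too. The counts at the end differ as well: one molecule becomes two in the first reaction, and two become one in the second.

Counting what enters each drawing, two molecules go into the second reaction, one into the first reaction; in both a hydrogen is among the atoms whose bonds form or break.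

For the molecule that comes apart and the pair that joins, the first reaction's barrier is the higher in both: by 13.9 kcal/mol in electronic energy and by 3.0 kcal/mol in free energy (low modes after Grimme, 1 M), a gap narrower by 10.9 kcal/mol.

Each drawing keeps its atoms from start to end: the first reaction rearranges one molecule into two, and the second joins two into one. Step by step, the first reaction's barrier less the second's changes by -4.0 with zero-point energy, by +0.3 on the way to enthalpy, by -8.3 on the way to free energy and by +1.1 kcal/mol in the last step: together -10.9 kcal/mol, from +13.9 kcal/mol in electronic energy to +3.0 kcal/mol in free energy (low modes after Grimme, 1 M). Of the four steps the step to free energy moves the gap most; the step to free energy and the last step pull against each other.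

With methane and its partner on one side and the lone molecule on the other, going from enthalpy to free energy (harmonic, 1 atm) moves the second reaction's barrier by +9.1 and the first reaction's by +0.8 kcal/mol: the second reaction's step is the higher by 8.3 kcal/mol.

The single molecule of the first reaction is still one structure at its saddle point. Of the first reaction's step of +0.8 kcal/mol from enthalpy to free energy (harmonic, 1 atm), translation gives 0.0, rotation 0.0, the vibrations +0.8 kcal/mol. Methane and its partner are two molecules at the start and one structure at their saddle point. The second reaction's step from enthalpy to free energy (harmonic, 1 atm), +9.1 kcal/mol, by its parts: +10.1 from translation, +2.8 from rotation, -3.8 kcal/mol from vibrations.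

Now the lone molecule beside the joining pair: of the two steps from enthalpy to free energy, the motion of whole molecules (translation and rotation) gives +12.9 in the second reaction and 0.0 kcal/mol in the first reaction: in the second reaction the vibrations give back a part of what the lost motion costs.

Across our own pair of reactions, the step from enthalpy to free energy is the higher for the reaction from two molecules, as in 100 of 100 pairs of this kind.

Two molecules that move and turn freely become one structure at the saddle point; motions of whole molecules become vibrations, entropy is lost, and at 298.15 K that loss raises the free-energy barrier.

Taken reaction by reaction, the step that moves the barrier most is the step from electronic energy to electronic energy with zero-point energy in the first reaction (-4.3 kcal/mol) and the step from enthalpy to free energy (harmonic, 1 atm) in the second (+9.1 kcal/mol).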